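The allyl member: `C=CC[N:7]=[N+:4]=[N-:1].COCC[C:9]#[CH:2]>>C=CC[n:7]1[n:4][n:1][cH:2][c:9]1CCOC`. The ethyl member: `CC[N:7]=[N+:4]=[N-:1].COCC[C:9]#[CH:2]>>CC[n:7]1[n:4][n:1][cH:2][c:9]1CCOC`. Taken from left to right as drawn, the one reaction is a 1,3-dipolar cycloaddition of an azide to an alkyne and so is the other.

The single change between the two reactions is the group on N7: the allyl member carries an allyl group there, the ethyl member an ethyl group. The left-hand side of each reaction holds two separate molecules. One is an organic azide, a chain of three nitrogen atoms N7, N4 and N1, with a positive formal charge on N4 and a negative one on N1. The other, identical in both members, is an alkyne with a triple bond between C9 and C2: C2 carries hydrogen, and C9 carries a chain of two methylene units that ends in a methoxy group. The right-hand side holds one molecule, a triazole, whose ring of five atoms runs N7, N4, N1, C2, C9. Two bonds are new in it, N7-C9 and N1-C2. The triple bond has gone, and C9 and C2 stand joined as neighbours in the ring. The azide's double bond N7-N4 has gone too, with both formal charges, while N4-N1 stays double in the Kekulé form, and these atoms stand joined by ring bonds. The varied group sits directly on N7, an atom whose bonds change, on both sides: on the end of the azide chain at the left, and on the ring nitrogen next to C9 at the right.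

The reaction energies compared are electronic ones, from the single level B3LYP-D3(BJ)/def2-SVP; lower means more negative or less positive, and a lower member is named only where the two differ by more than 1.0 kcal/mol; the four numbers rest on the structures optimised in the gas phase; both reaction energies are defined alike: the difference between the separate, relaxed molecules of the two sides, with the left-hand side subtracted. In the gas phase, -76.2 kcal/mol is computed as the reaction energy of the allyl member, -77.4 kcal/mol as that of the ethyl member: a difference of 1.2 kcal/mol, and the ethyl member lies lower. In a conductor-like polarizable continuum model of toluene the allyl member shows a reaction energy of -77.3 kcal/mol, the ethyl member one of -78.1 kcal/mol; the two differ by 0.8 kcal/mol: too close to call. On paper, the ethyl member's reaction forwards and the allyl member's backwards add up to an exchange, whose energy is the ethyl member's reaction energy less the allyl member's. As the medium changes, the allyl member's reaction energy shifts by -1.1 kcal/mol, the ethyl member's by -0.7 kcal/mol; the difference reads -1.2 kcal/mol in the gas phase and -0.8 kcal/mol in the conductor-like model of toluene and so changes by 0.4 kcal/mol. The count for this class covers 420 pairs built from 327 reactions: signs aside, the median is 0.6 kcal/mol for a reaction energy's shift and 0.2 kcal/mol for a difference's change, and 0.6 kcal/mol bounds the change in eight pairs out of ten; for the 264 pairs that can be ranked in the gas phase, the ranking in the conductor-like model of toluene is the same in 237, reversed in none and too close to call in 27; this pair was itself counted. If the pair is a new one of this class, carry the difference in the gas phase over unchanged; eight times out of ten the difference in the conductor-like model of toluene lies within 0.6 kcal/mol of that; in 237 of the 264 ranked pairs the lower member stays the same; for a single reaction energy the median shift is 0.6 kcal/mol, two times the difference's 0.2 kcal/mol or more; the accuracy of the continuum model is not what these counts test. Held against that rule, this pair's difference changes by 0.4 kcal/mol, within the rule's 0.6 kcal/mol; in the gas phase the lower reaction energy belongs to the ethyl member; in the conductor-like model of toluene the call is too close.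

How often such an estimate holds was counted on some computed cases of the class; for further cases it may hold less often.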